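Student: How high is the barrier of this step, and can one number stand for it: `c1cccc(c1)C[N:7]1[C@H](CCC1)CNC(=O)c1c(OC)c(ccc1)OC.[CH2:9]([Br:5])C=C>>C=C[CH2:9][N@+:7]1(Cc2ccccc2)CCC[C@@H]1CNC(=O)c1cccc(OC)c1OC.[Br-:5]`?

Tutor: Two bonds change: N7-C9 forms and C9-Br5 breaks. The substrate carries a five-membered ring with one nitrogen in it, and a benzyl group stands on that nitrogen. That nitrogen is N7. In the reactant N7 has three carbon neighbours, and C9 is the methylene carbon of the allyl bromide, bonded to Br5. In the product N7 has four carbon neighbours and a positive formal charge, and Br5 is a bromide anion. The amide chain and its two methoxy groups are the same on both sides as drawn.

As drawn, the step is an SN2 attack on an alkyl halide by a tertiary amine.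

Your question now splits in two. Which kind of energy goes into the barrier? And from where is it counted?

We need one convention for a first number: counting starts at the separated molecules, in gas-phase electronic energy, where nothing else is named. The source of both geometries and energies is OrbMol v2, a neural network potential. On that footing this step carries a 24.0 kcal/mol barrier above the separate molecules, in electronic energy. The path began from a single starting conformer.

Next comes the kind of energy. Low modes after Grimme means that each vibration's entropy lies between that of a harmonic oscillator and that of a free rotor, the softer the vibration the closer to the rotor, while zero-point energy and enthalpy stay harmonic. In free energy (low modes after Grimme, 1 atm and 298 K), the barrier counted from the separate molecules lies 15.8 kcal/mol higher than in electronic energy. The step now carries a 39.8 kcal/mol barrier above the separated molecules, in free energy.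

Now the second question: from where is the barrier counted? Two partners offer two zeros, the isolated molecules and the pair that the substrate and the allyl bromide form. That pair faces a 26.5 kcal/mol barrier above the two partners' complex, in electronic energy. From the complex of both partners the electronic barrier is 2.5 kcal/mol higher than from the separate molecules. The same pair meets a 29.7 kcal/mol barrier above the complex of both partners, in free energy. The potential was built to copy ωB97M-V with def2-TZVPD.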